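Exam task: follow the step `CC(C)[N:7]=[N+:6]=[N-:2].c1coc([C:4]#[CH:8])n1>>CC(C)[n:7]1[n:6][n:2][c:4](-c2ncco2)[cH:8]1` along its path, from the reactant end to the product end, and state where its transition state lies and how high its barrier is.

At the reactant end there are two separate molecules, and no bond joins them. The azide `CC(C)[N:7]=[N+:6]=[N-:2]` is a chain of three nitrogen atoms bonded to an isopropyl group. By label the chain runs N7, N6, N2: N7 carries the isopropyl group, N6 the formal positive charge and N2 the formal negative charge. The alkyne `[CH:8]#[C:4]c1ncco1` has a terminal triple bond between C4 and C8. C4 is bonded to a five-membered ring that holds one oxygen and one nitrogen atom, at the ring carbon between those two, and C8 carries the hydrogen atom. At this end, nothing links N7 to C8 or N2 to C4.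

As drawn, from left to right, this step is a 1,3-dipolar cycloaddition of an azide to an alkyne.

The structure `CC(C)[n:7]1[cH:8][c:4](-c2ncco2)[n:2][n:6]1` shows which atoms end up joined. N7 is bonded there to C8 and N2 to C4, so two new bonds form, N7-C8 and N2-C4, and a five-membered ring closes through N7, N6, N2, C4 and C8. C4 keeps the ring with oxygen and nitrogen, C8 keeps its hydrogen atom, and N7 keeps the isopropyl group. The bond C8-C4, triple in the drawing of the alkyne, is a ring bond in this drawing, and N7-N6 and N6-N2 are ring bonds here too.

Now to the path itself. For all the numbers that come now, what follows is electronic energy at B3LYP-D3(BJ)/def2-SVP in the gas phase wherever nothing else is named, with each barrier counted from the complex of the two partners. By bond order is meant the Wiberg bond order in the IAO basis, by charge the IAO charge.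

The atoms to look at are N7 and C8, and N2 and C4, the two pairs that the new bonds join. At 3% of the stretch of the path in which the bonds change the electronic energy at B3LYP-D3(BJ)/def2-SVP in the gas phase is 14.2 kcal/mol above the complex of the two partners, with N7-C8 at 2.40 Å (bond order 0.09), N2-C4 at 2.64 Å (0.06).

Where does the transition state lie? The transition state comes at 30% of the stretch of the path in which the bonds change.

How high does it stand? The calculation finds a 19.7 kcal/mol barrier in electronic energy above the complex of the two partners at B3LYP-D3(BJ)/def2-SVP in the gas phase. Right beside it stands a 22.5 kcal/mol barrier in electronic energy above the complex of the two partners at ωB97M-V/def2-TZVP//B3LYP-D3(BJ)/def2-SVP in the gas phase.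

How far have the bond changes come at that saddle point? Judged by how far the bond changes have come at the transition state, 21% on average (under 40% early, over 60% late), the transition state is early; the per cent of the stretch says where it lies on the way, which is another measure. Along the path the bonds change in one stage.

The bonds to look at here are N7-C8 and N2-C4. At 50% of the stretch of the path in which the bonds change the electronic energy at B3LYP-D3(BJ)/def2-SVP in the gas phase is 13.1 kcal/mol above the complex of the two partners, with N7-C8 at 1.89 Å (bond order 0.61), N2-C4 at 2.07 Å (0.53).

The point at 50% of that stretch is not the path's end: its energy stands 84.8 kcal/mol above the minimum at the product end of the path. The path as a whole has a reaction energy of -71.7 kcal/mol in electronic energy between the minima at the two ends of the path at B3LYP-D3(BJ)/def2-SVP in the gas phase.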